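How high is the barrier when this tetrazole gives off nitrogen?

Take the drawing first: `CCOc1ccc(-[c:1]2[n:5][n:8][n:7](C)[n:4]2)cc1>>CCOc1ccc([C:1]#[N+:4][N-:7]C)cc1.[N:5]#[N:8]`. Begin on the left, with the groups on the ring. C1 is the one ring carbon, and it carries the para-ethoxyphenyl group, a benzene ring with an ethoxy group opposite the point of attachment. N7 carries the methyl group. N4, N5 and N8 carry no substituent at all. Now walk round the five-membered ring from C1: N5, then N8, then N7, then N4, and back to C1. Four of the five ring atoms are nitrogen. N4 stands between the two substituted atoms, C1 and N7. N5 and N8 are neighbours on the other side of the ring, and each of them has one bond to a substituted atom.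

Now read the right side. N5 and N8 appear there as a separate molecule of nitrogen, drawn with a triple bond. For that molecule to leave, two ring bonds must break: C1-N5 and N7-N8. What remains is an open chain of three atoms, C1, then N4, then N7. The para-ethoxyphenyl group is still on C1 at one end, and the methyl group is still on N7 at the other. In this chain C1-N4 is drawn as a triple bond, N4 bears a formal plus charge and N7 a formal minus charge, and the chain is neutral overall. The question is how high the saddle point between ring and chain stands.

Energies are electronic, at B3LYP-D3(BJ)/def2-SVP; the barrier is counted from the minimum at the reactant end of the path; each number in a solvent rests on single points at the gas-phase geometries and is set against the gas phase; 0.5 kcal/mol or less counts as about the same. The calculation gives this ring-to-chain step a barrier of 43.9 kcal/mol in the gas phase. With the conductor-like model, acetonitrile raises the barrier by 3.0 kcal/mol; toluene raises it by 1.7 kcal/mol. With SMD, acetonitrile raises the barrier by 4.2 kcal/mol; toluene raises it by 2.6 kcal/mol. The two continuum models part most for acetonitrile: SMD gives a barrier 1.2 kcal/mol higher than the conductor-like model. By charge is meant the IAO charge. The labelled atoms are C1, the ring carbon bearing the aryl group, N7, the ring nitrogen bearing the methyl group, and N4, N5 and N8, the three bare ring nitrogens: C1-N5 and N7-N8 break, while C1-N4 and N8-N5 remain and are drawn as triple bonds in the products. Signs aside, the labelled atoms bear 0.47 e less charge at the transition state than at the reactant end of the path. In every 100 steps computed alike whose labelled atoms bear over 0.10 e less charge, signs aside, at the transition state, acetonitrile in the conductor-like model lowers the barrier in 31, raises it in 34 and leaves it about the same in 35: this step belongs to the 34 with the higher barrier; in SMD acetonitrile raises this step's barrier.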